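Start with what the forecaster could see, and what it could not. It had no energy, no length and no charge from the calculation. It had the drawn structures and the bonds that change, and you can have them too: `CC(C)[C:3]#[N+:9][O-:1].C[C:4]#[C:8]C(F)(F)F>>CC(C)[c:3]1[n:9][o:1][c:4](C)[c:8]1C(F)(F)F`.

What can you read off that drawing? In the first molecule, C3 carries the isopropyl group and is bonded to N9, and N9 is bonded to O1. In the second, a triple bond joins C4, which bears a methyl group, to C8, which bears a trifluoromethyl group. Two bonds form, C3-C8 and O1-C4, and they close a five-membered ring of O1, N9, C3, C8 and C4. As drawn, from left to right, this step is a 1,3-dipolar cycloaddition of a nitrile oxide to an alkyne. Partner A is `CC(C)[C:3]#[N+:9][O-:1]`, which bears O1, C3 and N9, and partner B is `C[C:4]#[C:8]C(F)(F)F`, which bears C4 and C8.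

What would someone with only this drawing make of it? The forecaster reasoned, probably mistakenly, that the trifluoromethyl group makes C8 the more electrophilic end of the alkyne; that end is usually the far carbon, here C4. It reasoned, mistakenly, that C3 carries most of the nucleophilic character of the dipole; in a nitrile oxide the nucleophilic end is the oxygen. On the forecaster's premises, C3-C8 should therefore be the shorter contact at the transition state. The forecaster expected O1-C4 to be the longer contact, since on those same premises it judged the oxygen the less reactive terminus and C4 the less activated alkyne carbon. The forecaster thought the stiff alkyne and the cost of organizing the two fragments would push the barrier up, and it expected the trifluoromethyl group to pull it down. The forecaster also reasoned that a very exothermic step with bonds only beginning to form should have an early transition state.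

Now go to the calculation, and begin at the saddle point itself. The optimised structure has a single imaginary frequency of 377i cm-1. The path has a single stage.

How far apart are the reacting atoms there? On the carbon side you find a C3-C8 distance of 2.28 Å at the transition state. The forecast of 2.20 Å for C3-C8 came out 0.08 Å too short, which counts as a hit. Now turn to the oxygen side, where the structure has an O1-C4 distance of 2.27 Å. The forecast of 2.60 Å for O1-C4 came out 0.33 Å too long. To set these against the finished ring, take a C3-C8 distance of 1.44 Å at the product end of the path and an O1-C4 distance of 1.34 Å.

How far have the bonds come by then? The charges are IAO charges and the bond orders are of Wiberg's kind, in the IAO basis, at B3LYP-D3(BJ)/def2-SVP. The two new bonds show C3-C8 with a bond order of 0.24 at the transition state and O1-C4 with a bond order of 0.21. The bonds already present stand at N9-O1 with a bond order of 1.40, C3-N9 with a bond order of 2.16 and C8-C4 with a bond order of 2.50. Put on a common scale, C3-C8 stands at 20% of its change in bond order, and O1-C4 stands at 18% of its change in bond order. On average the two forming bonds stand at 19% of their change in bond order. The blind forecast that the transition state would be early holds: the transition state is early. Comparing the two new bonds directly, at the transition state, C3-C8 and O1-C4 are about equally far along.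

What about the motion that carries the system over the saddle? C3-C8 makes up 59% of the stretching of the two forming bonds in the imaginary mode, and O1-C4 makes up 41% of the stretching of the two forming bonds in the imaginary mode.

Does charge pass between the partners on the way up? Partner A has given up 0.05 e of charge at the transition state, and partner B has taken up 0.05 e of charge at the transition state.

Now you are ready for the energies. Unless something else is named, barriers are counted from the complex of the two partners and given in free energy (low modes after Grimme, 1 atm), in the gas phase, at ωB97M-V/def2-TZVP//B3LYP-D3(BJ)/def2-SVP. Among the frontier orbitals, the gap from the HOMO of partner A to the LUMO of partner B at B3LYP-D3(BJ)/def2-SVP, 6.8 eV, is smaller than the gap from the HOMO of partner B to the LUMO of partner A at B3LYP-D3(BJ)/def2-SVP, 8.8 eV.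

What does it cost to bend the partners into their shapes at the saddle point, and what do they get back from each other? The 15.2 kcal/mol of electronic energy to distort partner A, the 8.6 kcal/mol of electronic energy to distort partner B and the electronic interaction energy of -18.2 kcal/mol between them add up to the barrier of 5.6 kcal/mol in electronic energy above the separated molecules at B3LYP-D3(BJ)/def2-SVP in the gas phase.

And what happens across the whole step, from one end of the path to the other? The calculation gives a reaction energy of -75.4 kcal/mol between the minima at the two ends of the path, in free energy (low modes after Grimme, 1 atm) at ωB97M-V/def2-TZVP//B3LYP-D3(BJ)/def2-SVP in the gas phase.

That leaves the question you have been waiting for: how high is the climb from the complex? Here you find a 19.1 kcal/mol barrier above the complex of the two partners, in free energy (low modes after Grimme, 1 atm) at ωB97M-V/def2-TZVP//B3LYP-D3(BJ)/def2-SVP in the gas phase. The blind forecast of 20.0 kcal/mol for the barrier in free energy (low modes after Grimme, 1 atm) above the complex of the two partners at ωB97M-V/def2-TZVP//B3LYP-D3(BJ)/def2-SVP in the gas phase came out 0.9 kcal/mol too high, which counts as a hit.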